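Student: When people quote "the barrier" of this ring closure, which number do they mean?

Tutor: Begin with the bonds in the step as drawn, `CC/[CH:6]=[C:4](\F)C(=[OH+])[CH:2]=[CH2:3]>>CC[C@H:6]1[CH2:3][CH+:2]C(O)=[C:4]1F`. C3-C6 forms, and it is the one new bond; nothing is drawn as breaking. C3-C2 drops to a single bond, C4-C6 and the carbon-oxygen bond each drop to a single bond, and the bond between C4 and the oxygen-bearing carbon rises to a double bond. C6 carries the ethyl group and C4 the fluorine. On the left the positive charge is drawn on the oxygen, and on the right it is drawn on C2, with a hydroxyl group on the neighbouring ring carbon. The product has a five-membered ring. As drawn, from left to right, this step is a Nazarov cyclisation. How high is the saddle point between these two ends? How far does that figure move when the kind of energy, the level of theory or the medium is changed?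

Fix the convention: energies are given in electronic energy at ωB97M-V/def2-TZVP//B3LYP-D3(BJ)/def2-SVP in the gas phase, unless something else is named, and a barrier is counted from the reactant at its lowest located minimum. The calculation gives this closure a 20.6 kcal/mol barrier in electronic energy above the reactant at its lowest located minimum at ωB97M-V/def2-TZVP//B3LYP-D3(BJ)/def2-SVP in the gas phase. Zero-point energy comes in next, and with it the closure has a 19.9 kcal/mol barrier in electronic energy with zero-point energy above the reactant at its lowest located minimum at ωB97M-V/def2-TZVP//B3LYP-D3(BJ)/def2-SVP in the gas phase. Enthalpy brings a 19.3 kcal/mol barrier in enthalpy above the reactant at its lowest located minimum at ωB97M-V/def2-TZVP//B3LYP-D3(BJ)/def2-SVP in the gas phase. Free energy in the harmonic treatment comes to a 21.2 kcal/mol barrier in free energy (harmonic, 1 atm) above the reactant at its lowest located minimum at ωB97M-V/def2-TZVP//B3LYP-D3(BJ)/def2-SVP in the gas phase. Changing the standard state gives a 21.2 kcal/mol barrier in free energy (harmonic, 1 M) above the reactant at its lowest located minimum at ωB97M-V/def2-TZVP//B3LYP-D3(BJ)/def2-SVP in the gas phase.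

The treatment of low modes after Grimme places each vibration's entropy between that of a harmonic oscillator and that of a free rotor, closer to the rotor the softer the vibration, and it keeps zero-point energy and enthalpy harmonic. With that treatment the closure has a 20.8 kcal/mol barrier in free energy (low modes after Grimme, 1 atm) above the reactant at its lowest located minimum at ωB97M-V/def2-TZVP//B3LYP-D3(BJ)/def2-SVP in the gas phase. The change of standard state gives a 20.8 kcal/mol barrier in free energy (low modes after Grimme, 1 M) above the reactant at its lowest located minimum at ωB97M-V/def2-TZVP//B3LYP-D3(BJ)/def2-SVP in the gas phase. Taken at the level of the geometries, going from electronic energy to enthalpy at B3LYP-D3(BJ)/def2-SVP in the gas phase lowers the barrier, counted from the reactant at its lowest located minimum, by 1.3 kcal/mol.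

Now keep the geometries and exchange the method. Side by side, on the geometries optimised at B3LYP-D3(BJ)/def2-SVP, the saddle point's and those of the minima on both sides, the barrier in electronic energy above the reactant at its lowest located minimum in the gas phase comes to 22.2 kcal/mol at B3LYP-D3(BJ)/def2-SVP, 21.5 kcal/mol at M06-2X/def2-TZVP, 20.9 kcal/mol at ωB97X-D/6-311+G(d,p), 20.7 kcal/mol at ωB97X-D/def2-TZVP and 20.6 kcal/mol at ωB97M-V/def2-TZVP. Against the level of the geometries, going from B3LYP-D3(BJ)/def2-SVP to M06-2X/def2-TZVP//B3LYP-D3(BJ)/def2-SVP, in electronic energy in the gas phase, moves the barrier, counted from the reactant at its lowest located minimum, by 0.7 kcal/mol, which counts as about the same. In the same comparison, going from B3LYP-D3(BJ)/def2-SVP to ωB97X-D/6-311+G(d,p)//B3LYP-D3(BJ)/def2-SVP, in electronic energy in the gas phase, lowers the barrier, counted from the reactant at its lowest located minimum, by 1.3 kcal/mol. Likewise, going from B3LYP-D3(BJ)/def2-SVP to ωB97X-D/def2-TZVP//B3LYP-D3(BJ)/def2-SVP, in electronic energy in the gas phase, lowers the barrier, counted from the reactant at its lowest located minimum, by 1.5 kcal/mol.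

Last comes the medium. For one solvent, going from the gas phase to a conductor-like polarizable continuum model of toluene at B3LYP-D3(BJ)/def2-SVP, in electronic energy, lowers the barrier, counted from the reactant at its lowest located minimum, by 1.8 kcal/mol. With its second model, going from the gas phase to the SMD (solvation model based on density) continuum model of toluene at B3LYP-D3(BJ)/def2-SVP, in electronic energy, lowers the barrier, counted from the reactant at its lowest located minimum, by 2.1 kcal/mol. For the other solvent, going from the gas phase to a conductor-like polarizable continuum model of acetonitrile at B3LYP-D3(BJ)/def2-SVP, in electronic energy, lowers the barrier, counted from the reactant at its lowest located minimum, by 3.0 kcal/mol. With its second model, going from the gas phase to the SMD (solvation model based on density) continuum model of acetonitrile at B3LYP-D3(BJ)/def2-SVP, in electronic energy, lowers the barrier, counted from the reactant at its lowest located minimum, by 3.9 kcal/mol.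

Where does the step lead? The closure has a reaction energy of -4.4 kcal/mol in electronic energy between the minima at the two ends of the path at B3LYP-D3(BJ)/def2-SVP in the gas phase. The same closure has a reaction energy of -7.7 kcal/mol in electronic energy between the minima at the two ends of the path at ωB97M-V/def2-TZVP//B3LYP-D3(BJ)/def2-SVP in the gas phase.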